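Note to self, start with the groups at the reacting atoms: in the nitrile sulfide `FC(F)(F)[C:4]#[N+:5][S-:8]` a trifluoromethyl group sits on C4, and in the ketone `COC[C:7](=[O:1])c1ncco1` C7 carries a methoxymethyl group and an oxazole ring, attached through the ring carbon that lies between its nitrogen and its oxygen. C4 is triple-bonded to N5, which bears the formal positive charge, and N5 is bonded to the terminal S8, which bears the formal negative charge. C7 is the carbonyl carbon, double-bonded to O1. The whole step as drawn: `FC(F)(F)[C:4]#[N+:5][S-:8].COC[C:7](c1ncco1)=[O:1]>>COC[C@@:7]1(c2ncco2)[C:4](C(F)(F)F)=[N:5][S:8][O:1]1`. As drawn, from left to right, this step is a 1,3-dipolar cycloaddition of a nitrile sulfide to a carbonyl group. This way round is one of two ways in which these two partners could add; calculation alone does not settle which way such partners take in an experiment. Two bonds form: C4-C7 links the two carbons, and S8-O1 links the terminal sulfur to the carbonyl oxygen. C4-N5 is drawn triple on the left and double on the right. C7-O1 drops to a single bond. New in the product is a five-membered ring made of C7, C4, N5, S8 and O1. C7 is now a stereocentre bearing four different groups: O1, C4, the methoxymethyl group and the oxazole ring. S8 now bears N5 and O1, and the formal charges are gone. On geometries from B3LYP-D3(BJ)/def2-SVP throughout: electronic energies in the gas phase, with barriers from the separated molecules. Between B3LYP-D3(BJ)/def2-SVP and ωB97M-V/def2-TZVP this step's barrier moves by +2.1 kcal/mol: from 10.8 kcal/mol to 12.9 kcal/mol. The median move among 52 steps of its class computed alike is +3.0 kcal/mol; eight of ten moves range from +2.0 kcal/mol to +4.0 kcal/mol: this step lies inside that span. Take the barrier at B3LYP-D3(BJ)/def2-SVP of a next step computed alike and add the median of its class; the barrier at ωB97M-V/def2-TZVP should lie within 1.0 kcal/mol of that: the sum lay that near in eight of ten or more of the steps counted. Before anything is added, this step's two barriers stand 2.1 kcal/mol apart; counting the median in, the sum is 13.8 kcal/mol, the distance 0.9 kcal/mol: within the allowance. This step does not belong to the 52 steps counted.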